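The forecaster had the drawn structures, the list of bonds that change, and the level and medium of the calculation. It had no energy, no length and no bond order. The reactant is `C[C:9](C)=[C:7](N)[NH:1][CH:3]=O` and the product is `[H]/[N:1]=[C:7](\N)[C:9](C)(C)[CH:3]=O`.

What do the drawings demand? The formyl carbon C3 is bonded to N1 in the reactant and to C9 in the product. C9-C3 forms and N1-C3 breaks. N1-C7 rises to a double bond, and C7-C9 drops to a single bond. C9 carries two methyl groups, and C7 carries a free amino group. The four atoms C9, C7, N1 and C3 close the ring of the transition state.

How high should the barrier be? The forecaster reasoned that a four-membered arrangement would be costly for an acyl transfer. It thought that the carbonyl group would ease the shift, since the attack could use the carbonyl antibonding orbital. The forecaster held that C9 would be a nucleophilic carbon, pushed by two nitrogen lone pairs through C7. Against this, the forecaster argued that the two methyl groups on C9 and the amide-like bond to nitrogen should add to the cost.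

Where should C3 stand at the saddle point? The forecaster expected it roughly midway between its two partners. It expected the bond to N1 to be shorter than the bond to C9, since the amide character should hold C3 close to nitrogen. Formation and cleavage were expected to be about equally progressed, so the forecaster guessed a central transition state.

Now the geometry from the calculation. The saddle point shows 1.96 Å for C9-C3 and 1.55 Å for N1-C3 at the transition state. For reference, the calculation gives N1-C3 at 1.37 Å at the reactant end of the path and C9-C3 at 1.54 Å at the product end of the path.

How far have the two bonds changed? Here by bond order is meant the Wiberg bond order in the IAO basis, by charge the IAO charge, at B3LYP-D3(BJ)/def2-SVP. The calculation finds that C9-C3 has covered 53% of the way to its product bond order at the transition state, and that N1-C3 has covered 35% of the way to its product bond order. In the calculation, on average the two forming and breaking bonds stand at 44% of their change in bond order.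

What does the climb cost? For the energies, barriers are counted from the minimum at the reactant end of the path; unless something else is named they are given in electronic energy, in the gas phase, at M06-2X/def2-TZVP//B3LYP-D3(BJ)/def2-SVP. The calculation gives a barrier of 43.7 kcal/mol in electronic energy above the minimum at the reactant end of the path at M06-2X/def2-TZVP//B3LYP-D3(BJ)/def2-SVP in the gas phase. Across the levels, on this one geometry the barrier in electronic energy above the minimum at the reactant end of the path in the gas phase comes to 42.3 kcal/mol at B3LYP-D3(BJ)/def2-SVP, 42.3 kcal/mol at ωB97M-V/def2-TZVP and 43.7 kcal/mol at M06-2X/def2-TZVP.

The verdicts come guess by guess. On the energy, the blind forecast of 33.0 kcal/mol for the barrier in electronic energy above the minimum at the reactant end of the path at M06-2X/def2-TZVP//B3LYP-D3(BJ)/def2-SVP in the gas phase came out 10.7 kcal/mol too low. On the forming bond, the blind forecast of 2.05 Å for C9-C3 at the transition state came out 0.09 Å too long, which counts as a hit. On the breaking bond, the forecast of 1.85 Å for N1-C3 came out 0.30 Å too long. On the place of the saddle point, the blind forecast that the transition state would be central holds: the saddle point is central.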